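Which bonds have to be made and which broken between the labelled atoms in `C[C:8](/[CH:1]=[N:6]/c1ccc(C2OCCO2)cc1)=[N+:7]=[N-:5]>>C[c:8]1[cH:1][n:6](-c2ccc(C3OCCO3)cc2)[n:5][n:7]1`?

As drawn, from left to right, this step is a ring closure of an alpha-diazoimine to a 1,2,3-triazole.

N6-N5 forms, and it is the one new bond; no bond breaks as drawn. Reactant and product are isomers, one molecule on each side of the arrow, and each is neutral overall.

Which atoms does the new bond join? N6 is the imine nitrogen and N5 is the terminal nitrogen of the diazo group. These two atoms stand at the two ends of an open chain of five atoms.

What does the reactant carry at these atoms? N6 is double-bonded to C1 and bears the aryl group, a benzene ring with a dioxolane ring at the position opposite N6. N5 has one bonded neighbour, N7, and bears the formal negative charge. N7 bears the formal positive charge and is double-bonded to both N5 and C8. C8 bears a methyl group, and C1 bears one hydrogen.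

What does the product look like? The chain is closed to a five-membered ring, in the order C8, C1, N6, N5, N7, and neither N5 nor N7 bears a formal charge. N6 has three bonded neighbours: C1, N5 and a carbon of the aryl group. N6-C1 drops to a single bond, and so does C8-N7. C1-C8, a single bond in the reactant, gains double-bond character.

All barriers rest on electronic energies from B3LYP-D3(BJ)/def2-SVP; each barrier stands above the minimum at the reactant end of the path; a solvent model enters by single points alone, on the geometries optimised in the gas phase.

The barrier of this step is 6.6 kcal/mol in the gas phase, 7.4 kcal/mol in a conductor-like polarizable continuum model of acetonitrile: the change of medium shifts the barrier by +0.8 kcal/mol.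

With 39 steps of this class counted, a median shift of +0.8 kcal/mol is found, and a span of +0.7 kcal/mol to +1.0 kcal/mol for eight of ten; this step belongs to those counted and lies within that span.

With a further step of the class in view, add 0.8 kcal/mol to the value in the gas phase, and the result estimates that step's barrier in the conductor-like model of acetonitrile; the margin that goes with the estimate is 0.2 kcal/mol, the farthest that the span runs from its median; the margin speaks of the shift alone and leaves open whether the continuum model is right.

Put to this step, the rule gives 6.6 kcal/mol plus 0.8 kcal/mol, or 7.4 kcal/mol: to the tenth the barrier computed in the conductor-like model of acetonitrile; the barrier in the gas phase, left as it is, lies 0.8 kcal/mol from the value computed in the conductor-like model of acetonitrile.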